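Question: how high is the barrier of the step below, what do other levels of theory give for it, and what reaction energy does it lead to?

The groups at the reacting atoms can be read off the labelled reaction `N#Cc1cccc(/[CH:7]=[CH:5]/[CH2:4][B:3](Cl)Cl)c1>>N#Cc1cccc([C@H:7]([CH:5]=[CH2:4])[B:3](Cl)Cl)c1`. B3 carries two chlorines and is bonded to the methylene carbon C4. Next to C4 stands C5, double-bonded to C7, and C7 bears the aryl ring with its cyano group meta to the chain. On the product side B3 sits on C7, and C4 and C5 make up a terminal vinyl group. The B3-C7 bond forms and the B3-C4 bond breaks; C4-C5 rises to a double bond and C5-C7 drops to a single bond.

As drawn, from left to right, this step is a 1,3-borotropic shift of an allylboron compound.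

The forecaster pictured a compact cyclic transition state in which the empty orbital on boron would reach the alkene at C7. It reasoned that three-coordinate boron would make this path intrinsically low in energy. The forecaster argued that the two chlorines would dampen the acidity of boron, and it thought that the cyano-bearing ring would make the alkene a weaker donor. The forecaster expected both effects to raise the barrier. For the energy of the step, the forecaster reasoned that conjugation of the alkene with the ring would favour the reactant and would be lost in the product. It judged that the bond from boron to a secondary carbon would not make up for that loss. The forecaster concluded that the branched product would lie above the linear reactant.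

Barriers are counted from the reactant at its lowest located minimum; unless something else is named they are given in electronic energy, in the gas phase, at ωB97M-V/def2-TZVP//B3LYP-D3(BJ)/def2-SVP. The calculation arrives at a 22.7 kcal/mol barrier in electronic energy above the reactant at its lowest located minimum at ωB97M-V/def2-TZVP//B3LYP-D3(BJ)/def2-SVP in the gas phase. The blind forecast of 17.0 kcal/mol for the barrier in electronic energy above the reactant at its lowest located minimum at ωB97M-V/def2-TZVP//B3LYP-D3(BJ)/def2-SVP in the gas phase lies 5.7 kcal/mol under the calculated value.

The same saddle point and minima can be taken to other levels. The barrier in electronic energy above the reactant at its lowest located minimum in the gas phase, always with the saddle point and the minima on both sides as optimised at B3LYP-D3(BJ)/def2-SVP, comes to 26.2 kcal/mol at B3LYP-D3(BJ)/def2-SVP, 21.1 kcal/mol at M06-2X/6-311+G(d,p), 21.5 kcal/mol at M06-2X/def2-TZVP, 24.2 kcal/mol at ωB97X-D/6-311+G(d,p) and 22.7 kcal/mol at ωB97M-V/def2-TZVP. Three shifts against the level of the geometry remain to be given. In electronic energy in the gas phase, the change from B3LYP-D3(BJ)/def2-SVP to M06-2X/6-311+G(d,p)//B3LYP-D3(BJ)/def2-SVP lowers the barrier, counted from the reactant at its lowest located minimum, by 5.1 kcal/mol. Next, in electronic energy in the gas phase, the change from B3LYP-D3(BJ)/def2-SVP to M06-2X/def2-TZVP//B3LYP-D3(BJ)/def2-SVP lowers the barrier, counted from the reactant at its lowest located minimum, by 4.7 kcal/mol. Finally, in electronic energy in the gas phase, the change from B3LYP-D3(BJ)/def2-SVP to ωB97X-D/6-311+G(d,p)//B3LYP-D3(BJ)/def2-SVP lowers the barrier, counted from the reactant at its lowest located minimum, by 2.0 kcal/mol.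

What remains is where the step leads. The path shows a reaction energy in electronic energy between the minima at the two ends of the path at ωB97M-V/def2-TZVP//B3LYP-D3(BJ)/def2-SVP in the gas phase that comes to 5.0 kcal/mol. The path also shows a reaction energy in electronic energy between the minima at the two ends of the path at B3LYP-D3(BJ)/def2-SVP in the gas phase that comes to 6.6 kcal/mol. The molecules show a reaction energy in electronic energy between the separate, relaxed molecules of the two sides at ωB97M-V/def2-TZVP//B3LYP-D3(BJ)/def2-SVP in the gas phase that comes to 4.7 kcal/mol. The blind forecast of 5.0 kcal/mol for the reaction energy in electronic energy between the separate, relaxed molecules of the two sides at ωB97M-V/def2-TZVP//B3LYP-D3(BJ)/def2-SVP in the gas phase lies 0.3 kcal/mol over the calculated value and counts as a hit.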